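Read the drawing for what sits on the atoms that react: a methyl group on one ring carbon, a hydrogen on the other ring carbon, and a nitro group on one alkene carbon: `C[c:8]1[n:7][n:10][cH:4][n:5][n:2]1.O=[N+]([O-])[CH:6]=[CH2:9]>>C[C@:8]12[N:7]=[N:10][C@H:4]([N:5]=[N:2]1)[CH2:9][C@@H:6]2[N+](=O)[O-]`. The step drawn here, read from left to right, is a Diels-Alder reaction of an azine with an alkene.

The azine is `C[c:8]1[n:7][n:10][cH:4][n:5][n:2]1`, a six-membered ring of two carbons and four nitrogens. Going round the ring from C8, the atoms run N7, N10, C4, N5, N2 and back to C8. C8 carries the methyl group and C4 carries a hydrogen. Each ring carbon has two ring nitrogens as neighbours: N7 and N2 on C8, N10 and N5 on C4. The nitrogens stand in two bonded pairs, N7 with N10 and N2 with N5.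

The alkene is `O=[N+]([O-])[CH:6]=[CH2:9]`. C6 carries the nitro group, attached through its nitrogen, and one hydrogen. C9 is the methylene end, with two hydrogens and no other group. The atoms of the nitro group carry no reaction labels, and the group is drawn unchanged on both sides.

Two bonds form. C8-C6 forms between the methyl-bearing ring carbon and the nitro-bearing alkene carbon. C4-C9 forms between the other ring carbon and the methylene end. C6-C9 drops to a single bond. In the ring, C8-N2, C8-N7, N5-C4 and N10-C4 each drop to a single bond. N2-N5 rises to a double bond, and N7-N10 rises to a double bond.

The product is a bridged bicycle: C8 and C4 are now linked by three bridges of two atoms each, namely the two nitrogen-nitrogen double bonds and the new saturated carbon link through C6 and C9.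

Both barriers count from the separated molecules, at B3LYP-D3(BJ)/def2-SVP in the gas phase, with geometries and harmonic frequencies of that level; in this class two molecules meet at the saddle point. The energy that vibrations keep at absolute zero, the zero-point energy, differs between starting point and saddle point: that difference is added. 10.6 kcal/mol in electronic energy, 12.4 kcal/mol with zero-point energy: a correction of +1.8 kcal/mol. 223 reactions counted for the class: a median correction of +1.8 kcal/mol, four in five between +1.5 kcal/mol and +2.1 kcal/mol. Adding 1.8 kcal/mol to the electronic barrier of each of these reactions gave the one with zero-point energy to within 0.3 kcal/mol in at least four cases in five: the margin to keep. Here: 12.4 kcal/mol by the sum, 12.4 kcal/mol by the calculation: 0.0 kcal/mol apart, inside the margin.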